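The groups on and next to the reacting atoms can be read straight off the drawing: `Fc1ccccc1[C:8]#[N+:9][S-:4].CC(=O)[C:7]#[CH:1]>>CC(=O)[c:7]1[s:4][n:9][c:8](-c2ccccc2F)[cH:1]1`. The step drawn here, read from left to right, is a 1,3-dipolar cycloaddition of a nitrile sulfide to an alkyne.

In the nitrile sulfide, C8 carries a benzene ring with a fluorine on the ring carbon next to the point of attachment. C8 is triply bonded to N9, which bears the formal plus charge. N9 is bonded to S4, which bears the formal minus charge, and the sulfur has no other partner. In the alkyne, C7 carries an acetyl group, a carbonyl with a methyl on it, and C1 carries a hydrogen. A triple bond joins C7 and C1.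

The product on the right has no formal charges and contains a five-membered ring of one sulfur, one nitrogen and three carbons. Two bonds are new: C8-C1 forms, joining the aryl-bearing carbon to the hydrogen-bearing end of the alkyne, and S4-C7 forms, joining the sulfur to the acetyl-bearing carbon. No bond is gone. C8-N9, triple on the left, is a ring bond on the right, and C1-C7, also triple on the left, is a ring bond there too. In the product, C7 has S4, C1 and the acetyl group as its neighbours, C8 has N9, C1 and the fluorinated benzene ring, and C1 keeps its hydrogen.

All energies are electronic energies in the gas phase; each reaction energy is taken between the separate, relaxed molecules of the two sides; one set of geometries, optimised at B3LYP-D3(BJ)/def2-SVP, serves both levels. This step's reaction energy is -78.2 kcal/mol at B3LYP/def2-SVP and -86.3 kcal/mol at B3LYP-D3(BJ)/def2-SVP; the shift is -8.1 kcal/mol. Over 396 counted steps of this class, the median shift is -8.8 kcal/mol, with eight of ten between -10.6 kcal/mol and -7.0 kcal/mol; among those counted, this step lies inside that span. With a further step of this class in hand, the class's rule gives that step's reaction energy at B3LYP-D3(BJ)/def2-SVP as the one at B3LYP/def2-SVP less 8.8 kcal/mol; 1.8 kcal/mol is the margin (how far that span reaches from its median); what the margin covers is the shift's spread among the counted steps, not the error of either level. Applied to this step, the rule turns -78.2 kcal/mol into -87.0 kcal/mol (less 8.8 kcal/mol), where B3LYP-D3(BJ)/def2-SVP gives -86.3 kcal/mol, 0.7 kcal/mol away, inside the margin.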